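`O=[C:2]1[C@H:6]2[CH:4]=[C:11](Cl)[C@@H:3]([O:9]1)[C:10](c1cccs1)=[CH:1]2`

The lactone bridge of the reactant runs from C6 through the carbonyl carbon C2 to O9 and on to C3. C3 and C6 are the two bridgeheads. Chlorine sits on C11, next to C3, and a thienyl group sits on C10, the other neighbour of C3. C4 and C1 carry only hydrogen and link C11 and C10 back to C6.

What becomes of this cage? The reaction as drawn is `O=[C:2]1[C@H:6]2[CH:4]=[C:11](Cl)[C@@H:3]([O:9]1)[C:10](c1cccs1)=[CH:1]2>>O=[C:2]=[O:9].Cl[c:11]1[cH:4][cH:6][cH:1][c:10](-c2cccs2)[cH:3]1`. The step drawn here, read from left to right, is a retro-Diels-Alder loss of carbon dioxide from the bicyclic adduct of a 2-pyrone and an alkyne.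

Which bonds go? C6-C2 and C3-O9 break, and O9-C2 rises to a double bond. The fragment holding C2 and O9 leaves as carbon dioxide, and the carbocycle left behind is a benzene ring bearing the chlorine and the thienyl group.

What should the energy do along the way? The forecaster reasoned that the new benzene ring and the carbon dioxide would outweigh the cost of the two lost bonds. It expected a downhill step in electronic energy. The forecaster thought that stabilisation developing in the new ring would lower the barrier at the transition state.

How high is the barrier, then? Unless something else is named, an energy here is an electronic energy at ωB97M-V/def2-TZVP on geometries from B3LYP-D3(BJ)/def2-SVP in the gas phase, and a barrier is counted from the reactant at its lowest located minimum. The calculation arrives at a barrier in electronic energy above the reactant at its lowest located minimum at ωB97M-V/def2-TZVP//B3LYP-D3(BJ)/def2-SVP in the gas phase that comes to 21.4 kcal/mol. The blind forecast of 24.0 kcal/mol for the barrier in electronic energy above the reactant at its lowest located minimum at ωB97M-V/def2-TZVP//B3LYP-D3(BJ)/def2-SVP in the gas phase came out 2.6 kcal/mol too high.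

What does each further kind of energy make of that number? Next in line stands a barrier in electronic energy with zero-point energy above the reactant at its lowest located minimum at ωB97M-V/def2-TZVP//B3LYP-D3(BJ)/def2-SVP in the gas phase that comes to 19.5 kcal/mol. Then comes a barrier in enthalpy above the reactant at its lowest located minimum at ωB97M-V/def2-TZVP//B3LYP-D3(BJ)/def2-SVP in the gas phase that comes to 19.7 kcal/mol. The step from there brings a barrier in free energy (harmonic, 1 atm) above the reactant at its lowest located minimum at ωB97M-V/def2-TZVP//B3LYP-D3(BJ)/def2-SVP in the gas phase that comes to 19.3 kcal/mol. Treating the low modes differently leaves a barrier in free energy (low modes after Grimme, 1 atm) above the reactant at its lowest located minimum at ωB97M-V/def2-TZVP//B3LYP-D3(BJ)/def2-SVP in the gas phase that comes to 19.3 kcal/mol. For a free energy of dissolved species, the standard state is the reference concentration, a molar one, at which each species is counted. That choice yields a barrier in free energy (harmonic, 1 M) above the reactant at its lowest located minimum at ωB97M-V/def2-TZVP//B3LYP-D3(BJ)/def2-SVP in the gas phase that comes to 19.3 kcal/mol. Both choices at once yield a barrier in free energy (low modes after Grimme, 1 M) above the reactant at its lowest located minimum at ωB97M-V/def2-TZVP//B3LYP-D3(BJ)/def2-SVP in the gas phase that comes to 19.3 kcal/mol.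

How much hangs on the functional, with the geometries kept? The barrier in electronic energy above the reactant at its lowest located minimum in the gas phase, always with the saddle point and the minima on both sides as optimised at B3LYP-D3(BJ)/def2-SVP, comes to 17.2 kcal/mol at B3LYP-D3(BJ)/def2-SVP, 21.8 kcal/mol at M06-2X/6-311+G(d,p), 20.9 kcal/mol at PBE0-D3(BJ)/def2-SVP, 20.1 kcal/mol at ωB97X-D/6-311+G(d,p) and 21.4 kcal/mol at ωB97M-V/def2-TZVP. Set against the level of the geometries, going from B3LYP-D3(BJ)/def2-SVP to M06-2X/6-311+G(d,p)//B3LYP-D3(BJ)/def2-SVP, in electronic energy in the gas phase, raises the barrier, counted from the reactant at its lowest located minimum, by 4.6 kcal/mol. Going from B3LYP-D3(BJ)/def2-SVP to PBE0-D3(BJ)/def2-SVP//B3LYP-D3(BJ)/def2-SVP, in electronic energy in the gas phase, raises the barrier, counted from the reactant at its lowest located minimum, by 3.7 kcal/mol. Going from B3LYP-D3(BJ)/def2-SVP to ωB97X-D/6-311+G(d,p)//B3LYP-D3(BJ)/def2-SVP, in electronic energy in the gas phase, raises the barrier, counted from the reactant at its lowest located minimum, by 2.9 kcal/mol.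

What does a continuum around the molecule do to the barrier? Going from the gas phase to a conductor-like polarizable continuum model of acetonitrile at B3LYP-D3(BJ)/def2-SVP, in electronic energy, moves the barrier, counted from the reactant at its lowest located minimum, by 0.8 kcal/mol, which counts as about the same, and going from the gas phase to the SMD (solvation model based on density) continuum model of acetonitrile at B3LYP-D3(BJ)/def2-SVP, in electronic energy, moves the barrier, counted from the reactant at its lowest located minimum, by 0.7 kcal/mol, which counts as about the same. Going from the gas phase to a conductor-like polarizable continuum model of toluene at B3LYP-D3(BJ)/def2-SVP, in electronic energy, moves the barrier, counted from the reactant at its lowest located minimum, by 0.4 kcal/mol, which counts as about the same, and going from the gas phase to the SMD (solvation model based on density) continuum model of toluene at B3LYP-D3(BJ)/def2-SVP, in electronic energy, moves the barrier, counted from the reactant at its lowest located minimum, by 0.4 kcal/mol, which counts as about the same.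

Where does the step lead? The path shows a -52.5 kcal/mol reaction energy in electronic energy between the minima at the two ends of the path at B3LYP-D3(BJ)/def2-SVP in the gas phase. Its ends also carry a -47.6 kcal/mol reaction energy in electronic energy between the minima at the two ends of the path at ωB97M-V/def2-TZVP//B3LYP-D3(BJ)/def2-SVP in the gas phase. The products have a -44.2 kcal/mol reaction energy in electronic energy between the separate, relaxed molecules of the two sides at ωB97M-V/def2-TZVP//B3LYP-D3(BJ)/def2-SVP in the gas phase. The blind forecast of -48.0 kcal/mol for the reaction energy in electronic energy between the separate, relaxed molecules of the two sides at ωB97M-V/def2-TZVP//B3LYP-D3(BJ)/def2-SVP in the gas phase came out 3.8 kcal/mol too low.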